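`CC[C@@:6]1(CC#N)[CH2:4][C:3](=O)[O:1]1`

I start with what is drawn. C6 carries an ethyl group and a cyanomethyl group. C4 is the ring methylene and C3 the carbonyl carbon. O1 links C3 to C6. The drawn lactone is a four-membered ring. The step as drawn is `CC[C@@:6]1(CC#N)[CH2:4][C:3](=O)[O:1]1>>CC[C:6](CC#N)=[CH2:4].O=[C:3]=[O:1]`.

As drawn, from left to right, this step is a loss of carbon dioxide from a beta-lactone ([2+2] cycloreversion to an alkene).

Two bonds break, C4-C3 and C6-O1. C4-C6 rises to a double bond, and so does O1-C3.

What height should I look for? The forecaster reasoned that C6-O1 would stretch with C4-C3 still largely intact. It reasoned that C6 would take up positive charge. The forecaster judged that the ethyl and cyanomethyl groups should stabilise that charge. The cyano group should oppose it only slightly. The barrier should then sit somewhat below that of the unsubstituted beta-lactone. The forecaster thought that opening the ring and forming carbon dioxide should make the step exothermic on electronic energy alone.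

Now I need real numbers. Energies are given in electronic energy at ωB97M-V/def2-TZVP//B3LYP-D3(BJ)/def2-SVP in the gas phase, unless something else is named, and a barrier is counted from the reactant at its lowest located minimum.

I commit to the bare electronic figure. The calculation gives a barrier in electronic energy above the reactant at its lowest located minimum at ωB97M-V/def2-TZVP//B3LYP-D3(BJ)/def2-SVP in the gas phase that comes to 40.8 kcal/mol. The blind forecast of 35.0 kcal/mol for the barrier in electronic energy above the reactant at its lowest located minimum at ωB97M-V/def2-TZVP//B3LYP-D3(BJ)/def2-SVP in the gas phase lies 5.8 kcal/mol under the calculated value.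

Next I take the zero-point correction. I write down a barrier in electronic energy with zero-point energy above the reactant at its lowest located minimum at ωB97M-V/def2-TZVP//B3LYP-D3(BJ)/def2-SVP in the gas phase that comes to 38.3 kcal/mol.

The enthalpy of activation is the heat content of the saddle point minus that of the reactant, with zero-point and thermal motion included. Here I get a barrier in enthalpy above the reactant at its lowest located minimum at ωB97M-V/def2-TZVP//B3LYP-D3(BJ)/def2-SVP in the gas phase that comes to 38.7 kcal/mol.

Free energy is the next rung. The harmonic treatment brings a barrier in free energy (harmonic, 1 atm) above the reactant at its lowest located minimum at ωB97M-V/def2-TZVP//B3LYP-D3(BJ)/def2-SVP in the gas phase that comes to 37.7 kcal/mol.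

Now the low modes. Their treatment yields a barrier in free energy (low modes after Grimme, 1 atm) above the reactant at its lowest located minimum at ωB97M-V/def2-TZVP//B3LYP-D3(BJ)/def2-SVP in the gas phase that comes to 37.9 kcal/mol.

That leaves the standard state. I note a barrier in free energy (harmonic, 1 M) above the reactant at its lowest located minimum at ωB97M-V/def2-TZVP//B3LYP-D3(BJ)/def2-SVP in the gas phase that comes to 37.7 kcal/mol and a barrier in free energy (low modes after Grimme, 1 M) above the reactant at its lowest located minimum at ωB97M-V/def2-TZVP//B3LYP-D3(BJ)/def2-SVP in the gas phase that comes to 37.9 kcal/mol.

One more zero remains. There I read a barrier in electronic energy above the minimum at the reactant end of the path at ωB97M-V/def2-TZVP//B3LYP-D3(BJ)/def2-SVP in the gas phase that comes to 40.8 kcal/mol.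

Where does the step lead? The path ends with a -8.5 kcal/mol reaction energy in electronic energy between the minima at the two ends of the path at ωB97M-V/def2-TZVP//B3LYP-D3(BJ)/def2-SVP in the gas phase. A second figure for those two ends is a -10.9 kcal/mol reaction energy in electronic energy between the minima at the two ends of the path at B3LYP-D3(BJ)/def2-SVP in the gas phase. Last I take a -5.8 kcal/mol reaction energy in electronic energy between the separate, relaxed molecules of the two sides at ωB97M-V/def2-TZVP//B3LYP-D3(BJ)/def2-SVP in the gas phase. As for the energy of the whole step, the blind forecast of -13.0 kcal/mol for the reaction energy in electronic energy between the separate, relaxed molecules of the two sides at ωB97M-V/def2-TZVP//B3LYP-D3(BJ)/def2-SVP in the gas phase lies 7.2 kcal/mol under the calculated value.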